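`COC(OC)[C@@:4]1(C)[CH2:2][O:1][C:7]1=O`

Which bonds have to be made and broken between C4, C2, O1 and C7 in `COC(OC)[C@@:4]1(C)[CH2:2][O:1][C:7]1=O>>COC(OC)[C:4](C)=[CH2:2].O=[C:7]=[O:1]`?

As drawn, from left to right, this step is a loss of carbon dioxide from a beta-lactone ([2+2] cycloreversion to an alkene).

C4-C7 breaks, and C2-O1 breaks. C4-C2 rises to a double bond, and O1-C7 rises to a double bond. No pair of atoms that stands apart in the reactant ends up bonded, so the step makes no new connection between atoms. Two bonds break, and two bonds already present gain in order.

What does the reactant look like around these atoms? In `COC(OC)[C@@:4]1(C)[CH2:2][O:1][C:7]1=O` a ring of four atoms runs from C4 to C2, from C2 to O1, from O1 to C7 and from C7 back to C4. Each of the four ring bonds changes in this step. The two that break share no atom, and neither do the two that rise to double bonds. Cutting C4-C7 and C2-O1 therefore divides the ring into two fragments, one holding C4 and C2, the other holding O1 and C7.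

What does each fragment become? The one with O1 and C7 leaves as `O=[C:7]=[O:1]`, in which C7 is bonded to O1 and to the carbonyl oxygen that it already bears in the reactant. The one with C4 and C2 stays with the rest of the carbon skeleton as the alkene `C=C(C)C(OC)OC`.

Which groups sit on the reacting atoms? C2 is a methylene carbon with two hydrogens, and it keeps both of them, ending as the methylene end of the alkene. O1 carries no substituent. C7 carries the carbonyl oxygen and no hydrogen. All the substitution lies on C4, which bears a methyl group and a carbon with one hydrogen and two methoxy groups, beside its ring neighbours C2 and C7. These four different neighbours make C4 a stereocentre as drawn. In the alkene C4 has three neighbours, and the methyl group and the carbon with the two methoxy groups both remain on it, unchanged.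

How far a bond has come means the share that it has made of its change in Wiberg bond order between the path's two ends; energies are electronic, at B3LYP-D3(BJ)/def2-SVP, in the gas phase, counted from the minimum at the reactant end of the path. The barrier comes to 38.6 kcal/mol, the reaction energy to -16.2 kcal/mol. The saddle point has C4-C7 at 1.82 Å (bond order 0.50) and C2-O1 at 2.09 Å (bond order 0.25).

On the mean the two breaking bonds have come 59% of their way at the saddle point; the 142 steps of its class computed alike show a median of 59%, eight of ten between 57% and 60%: this step lies at that median. Halved at the median of their reaction energies, -14.7 kcal/mol, these steps show a median of 59% at the saddle points of the more downhill half and of 59% in the other half: within a point of each other: in this class the two halves do not part; this step is of the more downhill half. Its class beside two others computed alike, in the order of their median reaction energies; each gives that median and the median of how far the bonds have come at the saddle points: a 1,3-dipolar cycloaddition of an azomethine ylide to an alkene, 258 steps: -43.0 kcal/mol, 27%; this step's class, 142 steps: -14.7 kcal/mol, 59%; a loss of dinitrogen from a 2,5-disubstituted tetrazole to a nitrile imine, 74 steps: +20.4 kcal/mol, 68%. Over the steps of this step's class the bond in C4-C7's place is the further along at the saddle point in 0 of every 100, the one in C2-O1's place in 98; in 2 the two are level or no call can be made; in this step C2-O1 is the further along. On a next step of this step's class allow for 2 points to either side of the class's median: eight of ten or more of its steps lie within that.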